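`C[C@@H:9]([CH:3]=[CH2:7])[S:8][C:4]#[N:1]>>C/[CH:9]=[CH:3]\[CH2:7][N:1]=[C:4]=[S:8]`

`CC(C)(C)[C@@H:9]([CH:3]=[CH2:7])[S:8][C:4]#[N:1]>>CC(C)(C)/[CH:9]=[CH:3]\[CH2:7][N:1]=[C:4]=[S:8]`

The two reactions shown share their class: either one, taken from left to right as drawn, is a [3,3]-sigmatropic rearrangement of an allylic cyanate or thiocyanate to an isocyanate or isothiocyanate.

The single change between the two structures is the group on C9: a methyl group in the methyl member, a tert-butyl group in the tert-butyl member. On the left-hand side of each reaction stands an allylic thiocyanate. Its C9 bears that group, the sulfur atom S8 and the vinyl unit of C3 and C7, and S8 is bonded to C4, which carries the terminal nitrogen atom N1. On the right-hand side stands an allylic isothiocyanate, with C7 as a methylene end bonded to N1, and with N1, C4 and S8 in a row joined by double bonds. In both members, N1-C7 forms and S8-C9 breaks. C4-S8 rises to a double bond, and so does C9-C3. C3-C7 drops to a single bond. The triple bond N1-C4 stands as a double bond on the right-hand side. The changed group sits on an atom whose bonds change: on the left-hand side, on the carbon C9 that is bonded to S8; on the right-hand side, on the same carbon C9, now an alkene carbon doubly bonded to C3.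

The structures of reactants and products were optimised once, at B3LYP-D3(BJ)/def2-SVP, and their harmonic frequencies come from that level too; for both members the reaction energy is taken between the reactant and the product, each at its lowest located minimum, right-hand side less left-hand side; two reaction energies within 1.0 kcal/mol of each other are too close to call; otherwise the more negative one is named as the lower; neither the level nor the medium changes: each number is a reaction energy at B3LYP-D3(BJ)/def2-SVP in the gas phase; a molecule's zero-point-corrected energy takes in, beside the electronic energy, the energy that its harmonic vibrations keep at absolute zero.

In electronic energy, -11.3 kcal/mol is computed as the reaction energy of the methyl member, -9.9 kcal/mol as that of the tert-butyl member; the difference comes to 1.4 kcal/mol, and the lower value belongs to the methyl member.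

Taken in the zero-point-corrected energy, the reaction energy is -10.4 kcal/mol in the methyl member's case and -8.3 kcal/mol in the tert-butyl member's, so that the methyl member lies 2.1 kcal/mol lower.

The difference, the tert-butyl member's reaction energy less the methyl member's, is what a formal exchange would cost or give: the tert-butyl member's reaction forwards together with the methyl member's backwards.

The methyl member's reaction energy shifts by +0.9 kcal/mol between electronic energy and the zero-point-corrected energy; the tert-butyl member's shifts by +1.6 kcal/mol: the difference goes from +1.4 kcal/mol to +2.1 kcal/mol, a change of 0.7 kcal/mol.

In this class, where 205 pairs of 147 reactions are counted, signs aside, the median is 0.4 kcal/mol for a reaction energy's shift and 0.2 kcal/mol for a difference's change, and 0.4 kcal/mol bounds the change in eight pairs out of ten; a lower member is named in electronic energy in 151 pairs; in the zero-point-corrected energy that member stays lower in 148, gives way in none, and the call is too close in 3; this pair was itself counted.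

For a pair of the class that was not counted, carry the difference in electronic energy over unchanged; eight times out of ten the difference in the zero-point-corrected energy lies within 0.4 kcal/mol of that; the lower member stays the lower in 148 of 151 pairs that can be ranked; single reaction energies are shifted at least twice as much, 0.4 kcal/mol against 0.2 kcal/mol in the median; agreement between the two settings is counted; the accuracy of the harmonic treatment is a separate matter.

This pair: a change of 0.7 kcal/mol in the difference, outside the 0.4 kcal/mol that covers eight pairs in ten; in electronic energy as in the zero-point-corrected energy, the lower reaction energy belongs to the methyl member.

How often such an estimate holds was counted on some computed cases of the class; for further cases it may hold less often.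

B3LYP-D3(BJ)/def2-SVP puts the electronic reaction energies too low: on the same geometries ωB97M-V/def2-TZVP gives -3.2 kcal/mol for the methyl member and -1.6 kcal/mol for the tert-butyl member.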